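`C[C:3](=O)[O:1]/[CH:2]=[CH:4]\[CH:9]=[N:5]\c1cc(F)cc(F)c1`

N5-C3 has to be made and O1-C3 has to be broken in `C[C:3](=O)[O:1]/[CH:2]=[CH:4]\[CH:9]=[N:5]\c1cc(F)cc(F)c1>>C[C:3](=O)[N:5](c1cc(F)cc(F)c1)/[CH:9]=[CH:4]\[CH:2]=[O:1]`. The step drawn here, read from left to right, is a 1,5-shift of an acyl group from oxygen to nitrogen.

What is the starting molecule? It is an enol ester and an imine in one open chain, `C[C:3](=O)[O:1]/[CH:2]=[CH:4]\[CH:9]=[N:5]\c1cc(F)cc(F)c1`. The chain runs through five atoms, O1, C2, C4, C9 and N5. O1 is bonded to C2 and to C3, the carbon of the acetyl group, and C3 also bears a methyl group and a carbonyl oxygen. C2 and C4 share a double bond, with O1 and C9 drawn on the same side of it. C9 is joined to C4 by a single bond and to N5 by a double bond. C2, C4 and C9 each carry one hydrogen. N5 carries a phenyl ring with fluorine at both meta positions. All atoms are drawn neutral.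

What changes at C3? It exchanges one partner for another. O1-C3 is lost and N5-C3 forms, while the methyl group and the carbonyl oxygen stay on C3.

What happens along the chain? Four bonds change their order as drawn. C2-O1 rises to a double bond. C4-C2 drops to a single bond. C9-C4 rises to a double bond. N5-C9 drops to a single bond.

What is new in the product? `C[C:3](=O)[N:5](/[CH:9]=[CH:4]\[CH:2]=[O:1])c1cc(F)cc(F)c1` is an amide and an aldehyde in one chain. N5 now bears the acetyl group, and O1 is now the aldehyde oxygen on C2.

Counted from the reactant at its lowest located minimum: electronic energies, gas phase, geometries from B3LYP-D3(BJ)/def2-SVP throughout. +2.3 kcal/mol: by so much this step's barrier moves from B3LYP-D3(BJ)/def2-SVP, 13.7 kcal/mol, to B3LYP-D3(BJ)/def2-TZVP, 16.0 kcal/mol. The 96 steps of its class computed alike show +1.9 kcal/mol in the median for that change, eight of ten between +0.8 kcal/mol and +2.5 kcal/mol: this step lies inside that span. Add the class's median to a barrier at B3LYP-D3(BJ)/def2-SVP: in eight of ten or more of these steps the sum lay within 1.1 kcal/mol of the barrier at B3LYP-D3(BJ)/def2-TZVP; on a next step of the class allow for as much. This step's own sum, 15.6 kcal/mol, misses its barrier at B3LYP-D3(BJ)/def2-TZVP by 0.4 kcal/mol: within the allowance; with nothing added the two barriers lie 2.3 kcal/mol apart; this step is itself among the 96 steps counted.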